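`C[S@:5](=[O:3])[C:1]1([CH2:8]C#N)CCCCC1`

C1 carries two groups that take part in the step: a sulfinyl group bound through S5, which also bears a methyl group and the doubly bonded O3, and a cyanomethyl group bound through C8, which bears H8, a second hydrogen and the cyano group. The reactant also contains a saturated ring of six carbons, and the two remaining bonds of C1 lie in that ring. The step as drawn is `C[S@:5](=[O:3])[C:1]1([CH2:8]C#N)CCCCC1>>C[S:5][OH:3].N#C[CH:8]=[C:1]1CCCCC1`. As drawn, from left to right, this step is a sulfoxide syn elimination.

The left side is the single molecule `C[S@:5](=[O:3])[C:1]1([CH2:8]C#N)CCCCC1`, with S5 drawn as a stereocentre. The right side holds two molecules. In `C[S:5][OH:3]`, S5 has two neighbours, the methyl group and O3, and O3 carries the former H8. In `N#C[CH:8]=[C:1]1CCCCC1`, C1 is doubly bonded to C8, and C8 bears the cyano group and one hydrogen. H8 passes from C8 to O3: the H8-O3 bond is new on the product side, and H8-C8 breaks. C1-S5 breaks as well, and this separates the sulfur fragment from the ring. C8-C1 rises to a double bond. The sulfur-oxygen bond is drawn double in the reactant and single in the product.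

Both levels are run on one set of geometries, from B3LYP-D3(BJ)/def2-SVP; reaction energies are differences between the separate, relaxed molecules of the two sides; electronic energies in the gas phase are used throughout. At M06-2X/def2-TZVP this step's reaction energy is 11.8 kcal/mol; at ωB97M-V/def2-TZVP it is 14.1 kcal/mol: a shift of +2.3 kcal/mol. Over 121 counted steps of this class, the same change of level shifts the reaction energy by +1.9 kcal/mol in the median, by +1.5 kcal/mol to +2.4 kcal/mol in eight of ten; not among those counted, this step lies inside that span. Given a further step of the class, add 1.9 kcal/mol to the value at M06-2X/def2-TZVP, and the result estimates that step's reaction energy at ωB97M-V/def2-TZVP; 0.5 kcal/mol is the margin, as far as that span reaches from the median; it is the shift's spread that the margin measures: how near either level comes to the true value is another matter. For this step the rule yields 11.8 kcal/mol plus 1.9 kcal/mol, that is 13.7 kcal/mol, where ωB97M-V/def2-TZVP gives 14.1 kcal/mol; the two values lie 0.4 kcal/mol apart, inside the margin; the rule aside, 2.3 kcal/mol separates the value at M06-2X/def2-TZVP from the value at ωB97M-V/def2-TZVP.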